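On seeing `O=[c:3]1[o:5][c:8](-c2ccc(C3CCCC3)o2)[n:6][s:4]1>>O=[C:3]=[O:5].c1cc([C:8]#[N+:6][S-:4])oc1C1CCCC1`, the forecaster thought of a ring opening at two bonds at once, with carbon dioxide expelled. As drawn, from left to right, this step is a loss of carbon dioxide from a 1,3,4-oxathiazol-2-one to a nitrile sulfide. The ring of `O=[c:3]1[o:5][c:8](-c2ccc(C3CCCC3)o2)[n:6][s:4]1` has five members: C3, O5, C8, N6 and S4. C3 carries the exocyclic oxygen and is bonded to both O5 and S4. C8 stands between O5 and N6 and carries a furan ring, which in turn bears a cyclopentyl group. N6 is bonded to S4, and this closes the ring. The bonds that break are C8-O5 and S4-C3. C3 keeps O5 and the exocyclic oxygen in `O=C=O`, while C8, N6 and S4 remain bonded in a chain in `[S-][N+]#Cc1ccc(C2CCCC2)o1`.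

The forecaster reasoned that the activation cost would be the price of stretching two ring bonds while the pi systems of the fragments reorganised. The forecaster judged S4-C3 to be the weaker, longer and more polarizable of the two breaking bonds. The forecaster assumed C8-O5 to be shorter and stiffer in the reactant. The forecaster concluded that S4-C3 would stretch further than C8-O5 at the transition state. The forecaster pictured one concerted event, and it expected a transition state roughly midway along the path.

What does the saddle point look like? The calculation locates it with a single imaginary frequency of 419i cm-1, and the path has a single stage. Begin at the ring bond C8-O5. The optimised reactant has a C8-O5 distance of 1.36 Å at the reactant end of the path, and the saddle point has a C8-O5 distance of 2.03 Å at the transition state. For this bond, the forecast of 1.90 Å for C8-O5 came out 0.13 Å too short, which counts as a hit. The other breaking bond, S4-C3, runs from an S4-C3 distance of 1.79 Å at the reactant end of the path to an S4-C3 distance of 2.14 Å at the transition state. The forecast of 2.30 Å for S4-C3 came out 0.16 Å too long. The forecaster's guess that S4-C3 would stretch further than C8-O5 did not hold, as C8-O5 has lengthened more.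

For how far each bond has come, the charges are IAO charges and the bond orders are of Wiberg's kind, in the IAO basis, at B3LYP-D3(BJ)/def2-SVP. The bond order of S4-C3 at the transition state, 0.56, is larger than that of C8-O5, 0.27. Elsewhere in the ring the saddle point has a C8-N6 bond order of 2.17 at the transition state and a C3-O5 bond order of 1.53. Measured against the whole path, C8-O5 stands at 74% of its change in bond order, and S4-C3 stands at 46% of its change in bond order. On average the two breaking bonds stand at 60% of their change in bond order. On where the saddle point stands along the path, the blind forecast that the transition state would be central holds: this is a central transition state. Along the path S4-C3 lags behind C8-O5. Now the shape of the motion at the saddle point. Of the stretching of the two breaking bonds in the imaginary mode, C8-O5 makes up 66%, and of the stretching of the two breaking bonds in the imaginary mode, S4-C3 makes up 34%.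

The atoms at the two breaking bonds also carry charges worth setting beside their reactant values. The sulfur has S4 with a charge of 0.35 e at the reactant end of the path and then S4 with a charge of 0.13 e at the transition state. The carbon that leaves with carbon dioxide has C3 with a charge of 0.37 e at the reactant end of the path, then C3 with a charge of 0.50 e at the transition state. The ring oxygen that departs with it has O5 with a charge of -0.29 e at the reactant end of the path, then O5 with a charge of -0.43 e at the transition state. The carbon that stays with the nitrile end has C8 with a charge of 0.31 e at the reactant end of the path, then C8 with a charge of 0.26 e at the transition state.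

The energy of the step remains to be weighed. What follows is electronic energy at ωB97X-D/def2-TZVP on geometries from B3LYP-D3(BJ)/def2-SVP in the gas phase wherever nothing else is named, with each barrier counted from the reactant at its lowest located minimum. Between the two sides the calculation puts a 16.8 kcal/mol reaction energy in electronic energy between the separate, relaxed molecules of the two sides at ωB97X-D/def2-TZVP//B3LYP-D3(BJ)/def2-SVP in the gas phase. The medium comes next. Going from the gas phase to the SMD (solvation model based on density) continuum model of toluene at B3LYP-D3(BJ)/def2-SVP, in electronic energy, lowers the barrier, counted from the reactant at its lowest located minimum, by 1.5 kcal/mol, and going from the gas phase to the SMD (solvation model based on density) continuum model of acetonitrile at B3LYP-D3(BJ)/def2-SVP, in electronic energy, lowers the barrier, counted from the reactant at its lowest located minimum, by 2.6 kcal/mol. Turning to the height of the barrier, on the geometries optimised at B3LYP-D3(BJ)/def2-SVP, the saddle point's and those of the minima on both sides, the barrier in electronic energy above the reactant at its lowest located minimum in the gas phase comes to 34.3 kcal/mol at B3LYP-D3(BJ)/def2-SVP, 35.4 kcal/mol at B3LYP/6-31G(d), 41.8 kcal/mol at M06-2X/6-31G(d), 37.4 kcal/mol at ωB97X-D/6-311+G(d,p) and 40.5 kcal/mol at ωB97X-D/def2-TZVP. The blind forecast of 32.0 kcal/mol for the barrier in electronic energy above the reactant at its lowest located minimum at ωB97X-D/def2-TZVP//B3LYP-D3(BJ)/def2-SVP in the gas phase came out 8.5 kcal/mol too low.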